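Student: How much does the barrier of this step depend on the level of theory?

Tutor: Begin with the bonds in `Fc1ccccc1[C:6](=[O:1])/[CH:8]=[CH:5]\[O:4][SiH3:3]>>Fc1ccccc1/[C:6]([O:1][SiH3:3])=[CH:8]/[CH:5]=[O:4]`: O1-Si3 forms and O4-Si3 breaks. The silyl group leaves O4, the oxygen on C5, and ends on O1, the oxygen on C6, the carbon that bears the fluorinated ring. The rest of the chain answers in the drawing: C5-O4 rises to a double bond, O1-C6 drops to a single bond, C6-C8 rises to a double bond and C8-C5 drops to a single bond. The step drawn here, read from left to right, is a 1,5-shift of a silyl group between the two oxygens of a silyl enol ether of a 1,3-dicarbonyl compound.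

The saddle point and the minima on both sides of it were optimised at B3LYP-D3(BJ)/def2-SVP, and every other level here is a single point on those geometries. Two questions stand open: how high is the barrier at each level, and how large is the reaction energy beside it? Unless something else is named, an energy here is an electronic energy at B3LYP-D3(BJ)/def2-SVP in the gas phase, and a barrier is counted from the reactant at its lowest located minimum. The calculation gives a 5.3 kcal/mol barrier in electronic energy above the reactant at its lowest located minimum at B3LYP-D3(BJ)/def2-SVP in the gas phase. Beside it stands a 0.9 kcal/mol reaction energy in electronic energy between the reactant and the product, each at its lowest located minimum at B3LYP-D3(BJ)/def2-SVP in the gas phase.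

What does the dispersion term do to that barrier? The level with that term removed has a 5.7 kcal/mol barrier in electronic energy above the reactant at its lowest located minimum at B3LYP/def2-SVP//B3LYP-D3(BJ)/def2-SVP in the gas phase. For the same level the step comes with a 1.6 kcal/mol reaction energy in electronic energy between the reactant and the product, each at its lowest located minimum at B3LYP/def2-SVP//B3LYP-D3(BJ)/def2-SVP in the gas phase. At B3LYP-D3(BJ)/def2-SVP, in electronic energy, the D3(BJ) dispersion term moves the barrier, counted from the reactant at its lowest located minimum, by 0.4 kcal/mol, which counts as about the same.

Now a level with a different functional and a different basis set. Here the step has a 6.1 kcal/mol barrier in electronic energy above the reactant at its lowest located minimum at M06-2X/def2-TZVP//B3LYP-D3(BJ)/def2-SVP in the gas phase, and with it a 1.1 kcal/mol reaction energy in electronic energy between the reactant and the product, each at its lowest located minimum at M06-2X/def2-TZVP//B3LYP-D3(BJ)/def2-SVP in the gas phase. Set against B3LYP-D3(BJ)/def2-SVP, M06-2X/def2-TZVP//B3LYP-D3(BJ)/def2-SVP moves the barrier, counted from the reactant at its lowest located minimum, by 0.8 kcal/mol, which counts as about the same, both in electronic energy in the gas phase.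

Next comes a pair of levels that share one functional and differ in basis set. The first of the pair yields a 4.1 kcal/mol barrier in electronic energy above the reactant at its lowest located minimum at PBE0-D3(BJ)/def2-SVP//B3LYP-D3(BJ)/def2-SVP in the gas phase, and with it a 0.9 kcal/mol reaction energy in electronic energy between the reactant and the product, each at its lowest located minimum at PBE0-D3(BJ)/def2-SVP//B3LYP-D3(BJ)/def2-SVP in the gas phase. Set against B3LYP-D3(BJ)/def2-SVP, PBE0-D3(BJ)/def2-SVP//B3LYP-D3(BJ)/def2-SVP lowers the barrier, counted from the reactant at its lowest located minimum, by 1.2 kcal/mol, both in electronic energy in the gas phase. The second of the pair yields a 4.1 kcal/mol barrier in electronic energy above the reactant at its lowest located minimum at PBE0-D3(BJ)/def2-TZVP//B3LYP-D3(BJ)/def2-SVP in the gas phase, and with it a 0.7 kcal/mol reaction energy in electronic energy between the reactant and the product, each at its lowest located minimum at PBE0-D3(BJ)/def2-TZVP//B3LYP-D3(BJ)/def2-SVP in the gas phase. Set against B3LYP-D3(BJ)/def2-SVP, PBE0-D3(BJ)/def2-TZVP//B3LYP-D3(BJ)/def2-SVP lowers the barrier, counted from the reactant at its lowest located minimum, by 1.2 kcal/mol, both in electronic energy in the gas phase.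

One level remains, and for it the computed step has a 5.5 kcal/mol barrier in electronic energy above the reactant at its lowest located minimum at ωB97M-V/def2-TZVP//B3LYP-D3(BJ)/def2-SVP in the gas phase, and with it a 1.2 kcal/mol reaction energy in electronic energy between the reactant and the product, each at its lowest located minimum at ωB97M-V/def2-TZVP//B3LYP-D3(BJ)/def2-SVP in the gas phase. Set against B3LYP-D3(BJ)/def2-SVP, ωB97M-V/def2-TZVP//B3LYP-D3(BJ)/def2-SVP moves the barrier, counted from the reactant at its lowest located minimum, by 0.2 kcal/mol, which counts as about the same, both in electronic energy in the gas phase.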